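What sits on and next to the reacting atoms of `F[C:3]1=[CH:13][CH2:6][CH2:5][CH:2]=[CH:9]1.O=C1OC(=O)[CH:11]=[CH:4]1>>F[c:3]1[cH:13][cH:6][cH:5][cH:2][cH:9]1.O=C1OC(=O)[CH2:11][CH2:4]1`? A fluorine stands on C3, which is bonded to C13 and C9. C13 is bonded to C6, and C2 is bonded to C5; C6 and C5 are the two methylene carbons of the ring. In the other molecule, C4 and C11 each carry a carbonyl group of the anhydride.

The step drawn here, read from left to right, is a transfer of two hydrogens from a dihydroarene to an alkene, drawn as one step.

What is the hydrogen source? `F[C:3]1=[CH:13][CH2:6][CH2:5][CH:2]=[CH:9]1` is a six-membered carbon ring with two conjugated double bonds, C3-C13 and C2-C9. Its remaining ring atoms, C6 and C5, are joined by the single bond C6-C5. H6 is one of the two hydrogens on C6, and H5 is one of the two on C5.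

What takes up the hydrogens? `O=C1[CH:4]=[CH:11]C(=O)O1` is maleic anhydride, a five-membered ring of C4, C11, two carbonyl carbons and one oxygen. Its only carbon-carbon double bond is C4-C11.

Which bonds to hydrogen change? Two break, H6-C6 and C5-H5. Two form: H6-C4 and H5-C11.

What happens to the bonds between the heavy atoms? C4-C11 drops to a single bond. In the six-membered ring, C6-C5, C6-C13, C5-C2 and C3-C9 gain double-bond character, while C2-C9 and C3-C13 lose double-bond character.

What is new in the products? `F[c:3]1[cH:13][cH:6][cH:5][cH:2][cH:9]1` is fluorobenzene, with a benzene ring in which C6 and C5 each bear one hydrogen. `O=C1[CH2:4][CH2:11]C(=O)O1` is succinic anhydride, in which C4 and C11 are joined by a single bond and each bear two hydrogens.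

Barriers from the separated molecules, in electronic energy, in the gas phase, on geometries optimised at B3LYP-D3(BJ)/def2-SVP. Between M06-2X/def2-TZVP and ωB97M-V/def2-TZVP this step's barrier moves by +1.2 kcal/mol: from 27.6 kcal/mol to 28.8 kcal/mol. In its class, 33 steps computed alike, the same change comes to +1.3 kcal/mol in the median and to between +0.9 kcal/mol and +1.7 kcal/mol in eight of ten: this step lies inside that span. What to allow for on a next step of this class computed alike: 0.4 kcal/mol around the barrier at M06-2X/def2-TZVP with the class's median added, as in eight of ten or more of these steps. On this step itself 27.6 kcal/mol with the median added gives 28.9 kcal/mol, 0.1 kcal/mol from the 28.8 kcal/mol at ωB97M-V/def2-TZVP: within that allowance; with nothing added the two barriers lie 1.2 kcal/mol apart; this step is itself among the 33 steps counted.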